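I begin with the drawing: `[N:5]1([CH2:8][C@H:1]([CH2:6][C@@H:3]([CH2:2]1)[CH3:9])[CH3:4])[C:7](=S)[NH:10]/N=C(\c1ccccn1)C`. I enter at the pyridine ring. The ring carbon beside its nitrogen carries the imine carbon, and that carbon also holds a methyl group. The imine nitrogen is bonded to N10. N10 carries a hydrogen and leads on to C7. C7 bears the sulfur as a thiocarbonyl group. C7 is bonded to N5, and with N5 I reach the saturated ring. I treat the whole chain behind C7 as cargo hanging on N5. Now I walk round the ring. N5 is bonded to C2, then come C3, C6, C1 and C8, and C8 leads back to N5. C3 carries the methyl carbon C9. C1 carries the methyl carbon C4. C6 sits between those substituted carbons and bears hydrogens alone. C2 and C8 flank N5, and they lie beside the thiocarbonyl group. The drawing fixes the configuration at C3 and at C1.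

No bond forms or breaks: this is a piperidine ring passing out of its chair.

The drawing leaves me with questions. How do the methyl groups stand in the chair? Is this chair the lower one? Where does the ring go? Does N5 keep its geometry along the way? How far does the ring pucker change? What does the climb cost, and where does the second minimum land?

Both energies and geometries come from OrbMol v2, a neural network potential.

I take the ring first. In the chair, C9 on C3 is axial and C4 on C1 is equatorial. Whether this chair is the lower of the two was not computed. The two minima are a chair and a twist-boat.

The potential was built to copy ωB97M-V/def2-TZVPD.

Now I follow the geometry through the three points. In the chair the total of the bond angles around N5 is about 360°, at the saddle point 360°, in the twist-boat about 360°. The total pucker of the ring goes from 0.56 Å in the chair to 0.55 Å in the transition structure and to 0.76 Å in the twist-boat. The departure from flat about C7-N5 measures about 10° at the saddle.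

I turn to the energies.

Barriers count from the starting form, in gas-phase electronic energy, unless noted.

I read a barrier of 7.7 kcal/mol in electronic energy.

A single initial conformer lies behind the barrier.

Thermal terms give 8.0 kcal/mol as the free energy of activation at 298 K (Grimme's treatment of low modes). I also note a return barrier of 5.7 kcal/mol in electronic energy. The second minimum sits 2.0 kcal/mol above the first in electronic energy. In free energy at 298 K, the end minus the start is 1.7 kcal/mol.

The step stops before the other chair, which was not calculated.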